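Look at what sits around the reacting atoms in `C/[N:8]=[C:3](\C)[O:1][C:7](=O)c1cccc(Cl)c1>>C[N:8]([C:3](C)=[O:1])[C:7](=O)c1cccc(Cl)c1`. On the left, N8 carries a methyl group and a double bond to C3. C3 carries a second methyl group and is joined through O1 to C7. C7 is the carbonyl carbon of a benzoyl group with a chlorine on its ring.

What has to change? The N8-C7 bond forms and the O1-C7 bond breaks, while C3-O1 rises to a double bond and C3-N8 drops to a single bond. You can see that the benzoyl group moves from O1 to N8 and both methyl groups stay where they are.

The step drawn here, read from left to right, is a Mumm rearrangement.

What would you expect from the structures alone? The forecaster pictured the lone pair on N8 attacking C7 across a cyclic arrangement of N8, C3, O1 and C7. It reasoned that this tight geometry would stretch the forming and breaking bonds and that this would make for a hard climb. The forecaster expected the product to lie clearly below the reactant, with two true carbonyls around one nitrogen.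

How high is the climb? What follows is electronic energy at ωB97M-V/def2-TZVP on geometries from B3LYP-D3(BJ)/def2-SVP in the gas phase wherever nothing else is named, with each barrier counted from the reactant at its lowest located minimum. The calculation places the saddle point at a barrier of 21.6 kcal/mol in electronic energy above the reactant at its lowest located minimum at ωB97M-V/def2-TZVP//B3LYP-D3(BJ)/def2-SVP in the gas phase. On the height of that climb, the blind forecast of 30.0 kcal/mol for the barrier in electronic energy above the reactant at its lowest located minimum at ωB97M-V/def2-TZVP//B3LYP-D3(BJ)/def2-SVP in the gas phase lies 8.4 kcal/mol over the calculated value.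

What happens once you let the molecule vibrate? Your next figure is a barrier of 20.4 kcal/mol in electronic energy with zero-point energy above the reactant at its lowest located minimum at ωB97M-V/def2-TZVP//B3LYP-D3(BJ)/def2-SVP in the gas phase. The rung after that is a barrier of 20.3 kcal/mol in enthalpy above the reactant at its lowest located minimum at ωB97M-V/def2-TZVP//B3LYP-D3(BJ)/def2-SVP in the gas phase. Then comes a barrier of 20.7 kcal/mol in free energy (harmonic, 1 atm) above the reactant at its lowest located minimum at ωB97M-V/def2-TZVP//B3LYP-D3(BJ)/def2-SVP in the gas phase. Going from electronic energy to free energy (harmonic, 1 atm) at B3LYP-D3(BJ)/def2-SVP in the gas phase moves the barrier, counted from the reactant at its lowest located minimum, by 1.0 kcal/mol, which counts as about the same. Give the low modes their own treatment and you reach a barrier of 20.6 kcal/mol in free energy (low modes after Grimme, 1 atm) above the reactant at its lowest located minimum at ωB97M-V/def2-TZVP//B3LYP-D3(BJ)/def2-SVP in the gas phase.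

One choice remains. The standard state of a free energy for dissolved species is the fixed reference concentration at which each species is counted, in place of a fixed gas pressure. With that reference in place, you arrive at a barrier of 20.6 kcal/mol in free energy (low modes after Grimme, 1 M) above the reactant at its lowest located minimum at ωB97M-V/def2-TZVP//B3LYP-D3(BJ)/def2-SVP in the gas phase.

Where does the step lead? The path ends at a reaction energy of -15.0 kcal/mol in electronic energy between the minima at the two ends of the path at ωB97M-V/def2-TZVP//B3LYP-D3(BJ)/def2-SVP in the gas phase. A second figure for the same two ends is a reaction energy of -16.5 kcal/mol in electronic energy between the minima at the two ends of the path at B3LYP-D3(BJ)/def2-SVP in the gas phase. The third figure is a reaction energy of -14.3 kcal/mol in electronic energy between the separate, relaxed molecules of the two sides at ωB97M-V/def2-TZVP//B3LYP-D3(BJ)/def2-SVP in the gas phase. The blind forecast of -18.0 kcal/mol for the reaction energy in electronic energy between the separate, relaxed molecules of the two sides at ωB97M-V/def2-TZVP//B3LYP-D3(BJ)/def2-SVP in the gas phase lies 3.7 kcal/mol under the calculated value.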